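Let us stand at the reactant end of the path, before any bond has started to change. You have the whole step as drawn in front of you: `N#CC[C@@H:6]1[CH:7]=[CH:4][CH2:1][S@:5](=O)[O:9]1>>N#CC/[CH:6]=[CH:7]/[CH:4]=[CH2:1].O=[S:5]=[O:9]`. As drawn, from left to right, this step is a retro-hetero-Diels-Alder loss of sulfur dioxide from a sultine to a diene.

What is the reactant, atom by atom? It is the sultine `N#CC[C@@H:6]1[CH:7]=[CH:4][CH2:1][S@:5](=O)[O:9]1`, and its ring has six atoms. Walk round that ring with me. Begin at C1, a methylene carbon bonded to S5 and to C4. C4 and C7 each carry one hydrogen, and the ring's double bond joins them. C7 is bonded to C6, C6 is bonded to O9, and O9 closes the ring back to S5. The sulfur atom S5 therefore holds C1, O9 and a second oxygen outside the ring, drawn with a double bond.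

What sits on the reacting atoms? C6 carries one hydrogen and a cyanomethyl group, which is a methylene carbon bearing the cyano group. That makes C6, the neighbour of O9, the one ring carbon with a substituent. The cyano group stands one carbon away from C6, outside the ring. C1 carries two hydrogens and no substituent. C6 and S5 are both drawn as stereocentres.

Which bonds break? Two do: C1-S5 and C6-O9. Cut those two and the ring falls into two molecules. What are they? One is sulfur dioxide `O=[S:5]=[O:9]`, made of S5, O9 and the second oxygen. The other is the diene `[CH2:1]=[CH:4]/[CH:7]=[CH:6]/CC#N`, a chain of four carbons running C1, C4, C7, C6, with the cyanomethyl group still on C6.

And the bonds that stay in place? Compare the two ends as drawn. C1-C4 rises to a double bond. C7-C6 rises to a double bond. C4-C7 drops to a single bond. O9-S5 rises to a double bond. In the diene, C1 is a terminal methylene, and the double bond C7-C6 is drawn trans.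

Between the two ends stands the saddle point, which is endo, with the reacting atoms in a ring of six atoms.

A bond's progress is the share made of its change in Wiberg bond order from end to end of the path; the energies, electronic, in the gas phase, at B3LYP-D3(BJ)/def2-SVP, count from the minimum at the reactant end of the path. 22.1 kcal/mol is the barrier, +10.5 kcal/mol the reaction energy. At the saddle point C1-S5 measures 2.27 Å (bond order 0.41) and C6-O9 measures 1.95 Å (bond order 0.41). 56%: so far, on the mean, the two breaking bonds have come at the saddle point; over 276 steps of the class, computed alike, the median is 55%, and the middle eight tenths run from 53% to 57%: this step lies at the upper edge of that span, within a point of its end. These steps split at their median reaction energy, +7.3 kcal/mol: the less uphill half has its saddle points at a median of 54%, the other half at 56%: in this class the bonds have come less far at the saddle points of the less uphill steps; this step is of the more uphill half. Three classes computed alike, in the order of their median reaction energies, each with that median and with the median of how far the bonds have come at its saddle points: 30 steps of the kind a gas-phase four-centre addition of a single alcohol molecule across the two carbons of a ketene: -38.7 kcal/mol, 46%; 2,211 steps of the kind a Claisen-type [3,3]-sigmatropic rearrangement of an allyl vinyl or allyl aryl ether, sulfide or amine: -16.3 kcal/mol, 44%; this step's own class, 276 steps: +7.3 kcal/mol, 55%. In this step's class the bonds have come within 2 points of the class's median in eight of ten or more of the steps: so much to allow for on a next step of the class; less far the less uphill that next step is.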